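Start with what sits where on the two molecules. `C[N-:6][N+:4]#[C:3]C(F)(F)F` has a methyl group on N6 and a trifluoromethyl group on C3, with N4 between them. N6 is drawn with a minus sign, N4 with a plus sign, and N4 is tied to C3 by a triple bond. `C[C:1](C)=[CH:7][N+](=O)[O-]` has a double bond between C1 and C7. C1 carries two methyl groups and no hydrogen, while C7 carries the nitro group and one hydrogen.

The two ends of the first molecule, N6 and C3, have to meet the two ends of that double bond, and there are two ways to pair them. On the nitro-bearing carbon at carbon path, drawn as `C[N-:6][N+:4]#[C:3]C(F)(F)F.C[C:1](C)=[CH:7][N+](=O)[O-]>>C[N:6]1[N:4]=[C:3](C(F)(F)F)[C@@H:7]([N+](=O)[O-])[C:1]1(C)C`, C3-C7 forms and N6-C1 forms. The nitro group ends up on the ring carbon next to C3. On the nitro-bearing carbon at nitrogen path, drawn as `C[N-:6][N+:4]#[C:3]C(F)(F)F.C[C:1](C)=[CH:7][N+](=O)[O-]>>C[N:6]1[N:4]=[C:3](C(F)(F)F)[C:1](C)(C)[C@H:7]1[N+](=O)[O-]`, C3-C1 forms and N6-C7 forms. Here the nitro group ends up on the ring carbon next to N6, and the two methyls sit next to C3. Each product as drawn is a five-membered ring of two nitrogens and three carbons, and C1-C7 drops to a single bond and C3-N4 to a double bond in both.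

The forecaster reasoned that the electrophilic end of the first molecule would be C3 beside its trifluoromethyl group. The forecaster thought that the best electronic match for C3 would be C7, and that N6 would then close onto C1. The forecaster argued that bringing C3 and its trifluoromethyl group onto the carbon with two methyls would pile up substituents around one forming bond. It judged that N6 with its small methyl should tolerate that carbon much better. The forecaster expected that the nitro-bearing carbon at carbon path would have the lower barrier. It guessed a definite size for the gap between the two barriers.

Unless something else is named, an energy here is an electronic energy at ωB97M-V/def2-TZVP on geometries from B3LYP-D3(BJ)/def2-SVP in the gas phase and a barrier is counted from the separated molecules. The blind forecast that the nitro-bearing carbon at carbon path would have the lower barrier does not hold: the barrier in electronic energy above the separated molecules at ωB97M-V/def2-TZVP//B3LYP-D3(BJ)/def2-SVP in the gas phase on the nitro-bearing carbon at nitrogen path, 4.7 kcal/mol, is lower than that on the nitro-bearing carbon at carbon path, 6.6 kcal/mol. On the size of the gap, the blind forecast of 3.0 kcal/mol for the gap by which the nitro-bearing carbon at carbon path would lie below the other, both barriers taken in electronic energy above the separated molecules at ωB97M-V/def2-TZVP//B3LYP-D3(BJ)/def2-SVP in the gas phase, came out 4.9 kcal/mol too large. The nitro-bearing carbon at nitrogen path is favoured over the nitro-bearing carbon at carbon path, of the paths computed. In the calculation, the barrier in electronic energy above the separated molecules at ωB97M-V/def2-TZVP//B3LYP-D3(BJ)/def2-SVP in the gas phase of the nitro-bearing carbon at nitrogen path lies 1.9 kcal/mol below that of the nitro-bearing carbon at carbon path.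

Now to the two transition states themselves. How far have the new bonds come in each? By bond order is meant the Wiberg bond order in the IAO basis, by charge the IAO charge, at B3LYP-D3(BJ)/def2-SVP. On the nitro-bearing carbon at carbon path the reacting atoms form a ring of five atoms at the transition state. Here C3-C7 stands at 23% of its change in bond order at the transition state of the nitro-bearing carbon at carbon path, and N6-C1 stands at 22% of its change in bond order. At the transition state of the nitro-bearing carbon at carbon path, C3-C7 and N6-C1 are about equally far along. For the rival path, C3-C1 stands at 31% of its change in bond order at the transition state of the nitro-bearing carbon at nitrogen path, and N6-C7 stands at 17% of its change in bond order. The transition state is early in both paths.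

The two products carry the nitro group in different places on the ring. For these products, the reaction energy in electronic energy between the separate, relaxed molecules of the two sides at ωB97M-V/def2-TZVP//B3LYP-D3(BJ)/def2-SVP in the gas phase on the nitro-bearing carbon at carbon path, -72.0 kcal/mol, is higher than that on the nitro-bearing carbon at nitrogen path, -74.4 kcal/mol. The geometries come with energies of their own. The barrier in electronic energy above the separated molecules at B3LYP-D3(BJ)/def2-SVP in the gas phase on the nitro-bearing carbon at nitrogen path, -1.6 kcal/mol, is lower than that on the nitro-bearing carbon at carbon path, 1.5 kcal/mol.

That leaves the atoms of the first molecule at the two transition states. Turning to the carbon end, the charge on C3 at the transition state of the nitro-bearing carbon at carbon path, -0.05 e, and that at the transition state of the nitro-bearing carbon at nitrogen path, -0.06 e, are about the same. At the nitrogen end with the methyl group, the charge on N6 at the transition state of the nitro-bearing carbon at carbon path, -0.18 e, is more negative than that at the transition state of the nitro-bearing carbon at nitrogen path, -0.13 e. Does the charge on N6 at the transition state go along with the barrier here?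

In this pair the lower barrier in electronic energy above the separated molecules at ωB97M-V/def2-TZVP//B3LYP-D3(BJ)/def2-SVP in the gas phase goes with the less negative charge on N6 at the transition state.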